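Look at the two molecules with me, and begin where the forecaster began. The forecaster thought of a ring closure in which the two ends of a four-carbon chain would meet the two carbons of an alkene. You can read the frame off the drawing yourself: partner A is `[CH2:5]=[CH:6]/[CH:1]=[CH:8]/Cl`, which bears C1, C5, C6 and C8, and partner B is `N#C/[CH:2]=[CH:3]/Cl`, which bears C2 and C3. The full equation is `Cl/[CH:8]=[CH:1]/[CH:6]=[CH2:5].N#C/[CH:2]=[CH:3]/Cl>>N#C[C@@H:2]1[C@@H:8](Cl)[CH:1]=[CH:6][CH2:5][C@H:3]1Cl`. C5-C3 forms and C8-C2 forms, and the product as drawn holds a six-membered ring.

Which of the two new bonds should be the shorter one at the saddle point? The forecaster reasoned that the cyano-bearing carbon C2 would take up negative charge as the partners approach, so that the bond to it would be the longer one. It reasoned also that C8 carries a chlorine while C5 is a bare methylene end, which should hold back C8-C2 again. Both arguments should therefore point the same way, to a short C5-C3 and a long C8-C2.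

How high should the climb be? The forecaster pictured an ordinary chain meeting an alkene that the cyano group would help only in part, and it thought that the chlorines would add something to the cost. And where on the path would the saddle point lie? The forecaster argued that the new bonds would still be long while the carbon frame would already be changing shape, so it expected a point in the middle of the path.

Now to the computed saddle point, exo, in which the reacting atoms form a ring of six. Take the methylene end to begin with: the optimised structure has C5-C3 at 2.10 Å at the transition state. The forecast of 2.15 Å for C5-C3 is 0.05 Å longer than the calculated value and counts as a hit. At the chlorine-bearing end you find C8-C2 at 2.42 Å. On this second distance, the forecast of 2.40 Å for C8-C2 is 0.02 Å shorter than the calculated value and counts as a hit. For scale, the finished ring shows C5-C3 at 1.53 Å at the product end of the path and C8-C2 at 1.56 Å.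

What does the motion across the saddle look like? There is a single imaginary frequency of 496i cm-1, and of the stretching of the two forming bonds in the imaginary mode, C5-C3 makes up 68%.

Next the energy, and you need the convention for it: barriers are counted from the separated molecules; unless something else is named they are given in electronic energy, in the gas phase, at ωB97M-V/def2-TZVP//B3LYP-D3(BJ)/def2-SVP. What does it cost to bend the partners into shape? Here the electronic distortion energy of partner B at B3LYP-D3(BJ)/def2-SVP in the gas phase, 12.4 kcal/mol, is smaller than that of partner A, 19.2 kcal/mol. Against that cost stands an electronic interaction energy of -18.2 kcal/mol between the two distorted partners at the transition state at B3LYP-D3(BJ)/def2-SVP in the gas phase. The geometry level itself yields a barrier in electronic energy above the separated molecules at B3LYP-D3(BJ)/def2-SVP in the gas phase that comes to 13.5 kcal/mol. With the refined energy the calculation finds a barrier in electronic energy above the separated molecules at ωB97M-V/def2-TZVP//B3LYP-D3(BJ)/def2-SVP in the gas phase that comes to 20.1 kcal/mol. As to that height, the blind forecast of 23.0 kcal/mol for the barrier in electronic energy above the separated molecules at ωB97M-V/def2-TZVP//B3LYP-D3(BJ)/def2-SVP in the gas phase lies 2.9 kcal/mol over the calculated value. The ring closure as a whole has a -46.7 kcal/mol reaction energy in electronic energy between the separate, relaxed molecules of the two sides at ωB97M-V/def2-TZVP//B3LYP-D3(BJ)/def2-SVP in the gas phase.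

How far have the bonds come at the top? A word on the measure: bond orders are Wiberg bond orders in the IAO basis and charges are IAO charges, at B3LYP-D3(BJ)/def2-SVP. By that measure C5-C3 has covered 44% of the way to its product bond order at the transition state, and C8-C2 has covered 28% of the way to its product bond order. On average the two forming bonds stand at 36% of their change in bond order. That brings you to the place of the saddle point on the path: the blind forecast that the transition state would be central does not hold: this is an early transition state.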